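Let us begin with what sits around the reacting atoms in `C[C:2](=[CH2:7])[CH2:3][S@:1](C)=[N:9]C(=O)c1ccccc1F>>C[C:2]([CH2:7][N:9](C(=O)c1ccccc1F)[S:1]C)=[CH2:3]`. Taking it slowly, we start on the left of the arrow. S1 carries a methyl group, the allyl chain through C3, and a double bond to N9. N9 carries the fluorobenzoyl group, an acyl group with fluorine on the ring position next to the carbonyl. C2 bears a methyl group and stands between the methylene C3 and the terminal methylene C7, with its double bond drawn to C7. On the right of the arrow we find N9 bonded to S1 and to C7. The sulfur keeps its methyl group, the carbonyl stays on N9, and C2 keeps its methyl group. So C7-N9 forms and C3-S1 breaks, while C2-C3 rises to a double bond and C7-C2 and S1-N9 drop to single bonds.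

The step drawn here, read from left to right, is a [2,3] rearrangement of an allyl sulfilimine to an N-allyl sulfenamide.

Now we set out what one would expect from these structures alone. The forecaster pictured a single transition state and no intermediate, so the path should run in one stage. The forecaster argued that a strong new carbon-nitrogen bond should make the step release energy, and that such a step should reach its transition state early. The forecaster thought the acyl group on N9 would delay C7-N9, so C3-S1 should break ahead of it. The forecaster assumed that shifts of this family would run readily and guessed a figure for the barrier from that.

Now we walk the path from the reactant end. The setting, unless another is named: electronic energy, B3LYP-D3(BJ)/def2-SVP, the gas phase, with a barrier measured from the minimum at the reactant end of the path. Bond orders are Wiberg bond orders in the IAO basis. We watch the forming and the breaking bond, C7-N9 and C3-S1: at 25% of the stretch of the path in which the bonds change, the electronic energy at B3LYP-D3(BJ)/def2-SVP in the gas phase is 7.6 kcal/mol above the minimum at the reactant end of the path, with C7-N9 at 2.63 Å (bond order 0.08), C3-S1 at 2.19 Å (0.60).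

How high does the path reach at its saddle? The calculation gives a barrier of 23.6 kcal/mol at ωB97M-V/def2-TZVP//B3LYP-D3(BJ)/def2-SVP in the gas phase, in electronic energy, above the minimum at the reactant end of the path. The path's own energies give a barrier of 11.4 kcal/mol at B3LYP-D3(BJ)/def2-SVP in the gas phase, in electronic energy, above the minimum at the reactant end of the path. The blind forecast of 17.0 kcal/mol for the barrier in electronic energy above the minimum at the reactant end of the path at B3LYP-D3(BJ)/def2-SVP in the gas phase proved 5.6 kcal/mol too high.

Where on the way does that saddle stand? The transition state is reached at 53% of the stretch of the path in which the bonds change. The blind forecast that the transition state would be early does not hold: the two forming and breaking bonds have made 45% of their change in bond order at the transition state, on average: by that measure (under 40% early, over 60% late) it is central; where it lies on the way, in per cent of the stretch, is another measure.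

Do C3-S1 and C7-N9 change together or one after the other? The blind forecast that C3-S1 would change before C7-N9 along the path holds: along the path C7-N9 lags behind C3-S1. The midpoints of the two bonds sit here: C3-S1 has made half of its change by 42% of the stretch of the path in which the bonds change, while C7-N9 has made half of its change by 69% of that stretch. And the profile as a whole: the blind forecast that the path would run in one stage holds: the path runs in one stage.

We go back to C7-N9 and C3-S1: at 99% of the stretch of the path in which the bonds change, the electronic energy at B3LYP-D3(BJ)/def2-SVP in the gas phase is 7.5 kcal/mol below the minimum at the reactant end of the path, with C7-N9 at 1.54 Å (bond order 0.91), C3-S1 at 2.87 Å (0.04). At 99% of that stretch the path is not yet at its end: the energy there lies 17.2 kcal/mol above the minimum at the product end of the path. The step carries a -24.7 kcal/mol reaction energy at B3LYP-D3(BJ)/def2-SVP in the gas phase, in electronic energy, between the minima at the two ends of the path. A basis as small as def2-SVP describes oxidised sulfur poorly. With the geometries unchanged, a better level, ωB97M-V/def2-TZVP, gives this step a reaction energy of -17.8 kcal/mol.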